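The question is what happens to the bonds when the ring in `Br[C@H:8]1[CH2:5][C:6](c2ccccc2)=[N:9]1` opens, and what barrier the calculation gives on the way to each of the two imines.

Start with the drawing. The ring as drawn has four atoms, one of them nitrogen. C8 carries the bromine and one hydrogen, and it is bonded to C5 and to N9. C5 is a methylene group between C8 and C6. C6 carries the phenyl group and is joined to N9 by the ring's double bond. The bromine therefore stands directly on one end of the bond that opens, and the phenyl group stands on the neighbour of the other end.

The Z-imine path is `Br[C@H:8]1[CH2:5][C:6](c2ccccc2)=[N:9]1>>Br/[CH:8]=[N:9]\[C:6](c1ccccc1)=[CH2:5]`, and the E-imine path is `Br[C@@H:8]1[CH2:5][C:6](c2ccccc2)=[N:9]1>>Br/[CH:8]=[N:9]/[C:6](c1ccccc1)=[CH2:5]`. Both change the same bonds. C5-C8 breaks. C5-C6 rises to a double bond. N9-C8 rises to a double bond as well. C6-N9 drops to a single bond. The product is an open chain that runs from the methylene end C5 through C6 and N9 to C8, with the phenyl group still on C6 and the bromine still on C8.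

The bonds alone therefore give no fork, and the two paths go by the names of their imines. In the two drawn reactants, C8 has opposite configurations, but these are simply mirror images, and either enantiomer can take either path. In the Z-imine, the bromine and C6 stand on the same side of the double bond N9-C8. In the E-imine, they stand on opposite sides.

Four questions are open. Where does the transition state stand on each path? How high is each barrier? Do the two ring carbons of the breaking bond carry different charges at the two transition states? Do the two imines differ in reaction energy?

Two conventions come in here, and the one for bonds and atoms reads: charges are IAO charges and bond orders are Wiberg bond orders in the IAO basis, at B3LYP-D3(BJ)/def2-SVP. As for where the saddle points stand, the transition state is central in both paths.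

Now the heights, where the level is ωB97M-V/def2-TZVP//B3LYP-D3(BJ)/def2-SVP in the gas phase and the energies are given in electronic energy, unless something else is named; a barrier is counted from the reactant at its lowest located minimum. For the two ring openings, from the Z-imine path to the E-imine path the barrier in electronic energy above the reactant at its lowest located minimum at ωB97M-V/def2-TZVP//B3LYP-D3(BJ)/def2-SVP in the gas phase goes down by 11.0 kcal/mol, from 45.4 kcal/mol to 34.4 kcal/mol. On these barriers, the E-imine path is favoured over the Z-imine path, of the paths computed.

What sets the two transition states apart? The atoms to look at are the two ends of the breaking bond, C5 and C8. For these atoms, the two paths are about the same in the charge on C5 and the charge on C8, all at the transition state.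

The next comparison concerns the two ends of the paths, the reactant and each imine as separate, relaxed molecules. Do the two reaction energies differ? The reaction energy in electronic energy between the separate, relaxed molecules of the two sides at ωB97M-V/def2-TZVP//B3LYP-D3(BJ)/def2-SVP in the gas phase on the Z-imine path, 0.6 kcal/mol, and that on the E-imine path, 1.5 kcal/mol, are about the same.

A final look goes to the method that optimised the structures: the barrier in electronic energy above the reactant at its lowest located minimum at B3LYP-D3(BJ)/def2-SVP in the gas phase on the Z-imine path, 41.3 kcal/mol, is higher than that on the E-imine path, 31.0 kcal/mol.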